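`C[CH:2](C)C.N[NH:6][CH:1]=O`

Three methyl groups sit on C2 and a formyl group sits on N6 in the reaction in front of you: `C[CH:2](C)C.N[NH:6][CH:1]=O>>C[C:2](C)(C)[CH:1]=O.N[NH2:6]`. What changes in this step is this: a carbon-carbon bond forms, a hydrogen-nitrogen bond forms, a carbon-hydrogen bond breaks and a carbon-nitrogen bond breaks; the class of this step holds steps that start from two molecules, taken from a public data set and computed anew, that share one pattern of such changes with it. The class takes in which changing bonds share an atom and leaves out all else in a structure; in size the members go up to 10 non-hydrogen atoms. What are the two molecules? The one that carries C2 is isobutane, `C[CH:2](C)C`, with C2 as its central carbon and H2 as the one hydrogen on that carbon. The other is formylhydrazine, `N[NH:6][CH:1]=O`: N6 bears a hydrogen and an amino group beside the formyl group, and C1, the formyl carbon, bears a hydrogen and a doubly bonded oxygen. Which bonds change between these named atoms? C2-H2 breaks and N6-C1 breaks, while C2-C1 forms and H2-N6 forms. Where do those four atoms stand when all this happens? At the saddle point, C2, H2, N6 and C1 form a ring of four atoms. And what do you get from the step? You get pivalaldehyde, `C[C:2](C)(C)[CH:1]=O`, in which C2 now bears the formyl group beside its three methyl groups, and hydrazine, `N[NH2:6]`, in which N6 now bears the former H2 in the place that C1 held. Counted from the separated molecules: electronic energies, gas phase, geometries from B3LYP-D3(BJ)/def2-SVP throughout. This step's barrier is 79.3 kcal/mol at M06-2X/def2-TZVP and 80.0 kcal/mol at ωB97M-V/def2-TZVP: it moves by +0.7 kcal/mol. Of its class 130 steps are computed alike: for them that move has a median of 0.0 kcal/mol, and eight of ten lie between -0.9 kcal/mol and +0.5 kcal/mol: this step lies over the upper end of that span. The class's median move is small, 0.0 kcal/mol, so it is the allowance that counts; take the barrier at M06-2X/def2-TZVP of a next step computed alike and add the median of its class; the barrier at ωB97M-V/def2-TZVP should lie within 0.9 kcal/mol of that: in the class itself that held for eight of ten or more of the steps. This step's own barriers, 79.3 kcal/mol at M06-2X/def2-TZVP and 80.0 kcal/mol at ωB97M-V/def2-TZVP, differ by 0.7 kcal/mol; the class's median added gives a sum of 79.3 kcal/mol, 0.7 kcal/mol away: within the allowance; the allowance is the greater distance from the median to an end of the span, so a step past the end nearer the median may still lie within it. The 130 steps counted include this step.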